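In `C/[C:4](=[N:5]\O)[C:9](C)(N)[OH:1]>>C[C:4]1([OH:1])[N:5](O)[C:9]1(C)N`, C9 carries a methyl group, an amino group and the hydroxyl group of O1, and its neighbour C4 carries a methyl group and a double bond to N5, which bears a hydroxyl group of its own. What changes in this step is this: a carbon-nitrogen bond forms, a carbon-oxygen bond forms, a carbon-oxygen bond breaks and a carbon-nitrogen double bond becomes a single bond; the class of this step holds steps that start from one molecule, taken from a public data set and computed anew, that share one pattern of such changes with it. The class takes in which changing bonds share an atom and leaves out all else in a structure; in size the members go up to 9 non-hydrogen atoms. The reactant is an open-chain oxime, and its only multiple bond is C4-N5. C9 and N5 are not bonded in the reactant, and neither are C4 and O1: each pair stands one atom apart, with C4 between N5 and C9 and with C9 between O1 and C4. Four labelled atoms take part, and each of them already has a bond to one of the others. Two new bonds are needed. C9-N5 forms, which links the nitrogen to the carbon next door, and C4-O1 forms, which places the hydroxyl oxygen on the oxime carbon. C9-O1 breaks, and C4-N5 drops to a single bond. The product is new in its three-membered ring of C4, N5 and C9. In it C4 bears a methyl group and the hydroxyl group of O1, C9 bears a methyl group and the amino group, and N5 bears its hydroxyl group. Both barriers count from the minimum at the reactant end of the path, at B3LYP-D3(BJ)/def2-SVP in the gas phase, with geometries and harmonic frequencies of that level; in this class one molecule passes through the saddle point. The energy that vibrations keep at absolute zero, the zero-point energy, differs between starting point and saddle point: that difference is added to the electronic barrier. With zero-point energy the barrier of this step reads 52.8 kcal/mol, in electronic energy 55.0 kcal/mol: they differ by the correction, -2.2 kcal/mol. Among 64 steps of this class the correction runs from -3.2 kcal/mol to -1.3 kcal/mol in four cases of five, with -2.2 kcal/mol as its median; the step told here lies inside that range. A margin of 1.0 kcal/mol around the electronic barrier less 2.2 kcal/mol took in at least four in five of these steps: keep it for a further step. On this step the rule predicts 52.8 kcal/mol, the calculation finds 52.8 kcal/mol, 0.0 kcal/mol away, inside the margin.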